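How high is the barrier of the step `CO[C:6](=[CH2:2])/[CH:7]=[CH:3]/C.CC(=O)[C:5]#[CH:9]>>CO[C:6]1=[CH:7][C@H:3](C)[CH:9]=[C:5](C(C)=O)[CH2:2]1` at each of the three levels of theory applied to its saddle point, and what is its reaction energy at each of them?

Two bonds have to be made: C2-C5 and C3-C9. In the diene `[CH2:2]=[C:6](/[CH:7]=[CH:3]/C)OC`, C2 is the methylene end, C3 is the opposite end and bears the methyl group, and C6 bears the methoxy group. In the alkyne `[CH:9]#[C:5]C(C)=O`, C5 bears the acetyl group and C9 is the terminal carbon. Among the drawn bonds, C2-C6 and C7-C3 each drop to a single bond, C6-C7 rises to a double bond, and C5-C9, drawn triple in the alkyne, ends as a double bond. The product `CO[C:6]1=[CH:7][C@H:3](C)[CH:9]=[C:5](C(C)=O)[CH2:2]1` has a six-membered carbon ring made of C2, C6, C7, C3, C9 and C5.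

The step drawn here, read from left to right, is a Diels-Alder reaction with an alkyne as the dienophile. Turning an acyl group about its bond to the alkyne carbon can give more than one saddle point, and only one of them is given here, so its barrier is not shown to be the lowest; in a check of twelve reactions of ester and ketone alkynes (b3lyp-d3bj with def2-svp, three starts each, one group turned) two or three were found, the next about as high as the lowest on ten.

At the saddle point, the reacting atoms form a ring of six atoms. This saddle point and the minima on both sides were optimised at B3LYP-D3(BJ)/def2-SVP, and every other level is a single point on those geometries. What does each change of level do to the barrier? How high is the barrier at each level? And what reaction energy belongs to each?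

Unless something else is named, barriers are counted from the separated molecules and given in electronic energy, in the gas phase, at B3LYP-D3(BJ)/def2-SVP.

Taking the basis set in turn, in electronic energy in the gas phase, the change from B3LYP-D3(BJ)/def2-SVP to B3LYP-D3(BJ)/6-31G(d)//B3LYP-D3(BJ)/def2-SVP lowers the barrier, counted from the separated molecules, by 1.1 kcal/mol. Taking the functional in turn, in electronic energy in the gas phase, the change from B3LYP-D3(BJ)/def2-SVP to ωB97X-D/def2-SVP//B3LYP-D3(BJ)/def2-SVP raises the barrier, counted from the separated molecules, by 4.9 kcal/mol.

Now the barriers themselves. For the level of the geometry, the calculation assigns the step a barrier that comes to 13.6 kcal/mol above the separated molecules, in electronic energy at B3LYP-D3(BJ)/def2-SVP in the gas phase. The single point with the other basis set yields a barrier that comes to 12.5 kcal/mol above the separated molecules, in electronic energy at B3LYP-D3(BJ)/6-31G(d)//B3LYP-D3(BJ)/def2-SVP in the gas phase. The single point with the other functional yields a barrier that comes to 18.5 kcal/mol above the separated molecules, in electronic energy at ωB97X-D/def2-SVP//B3LYP-D3(BJ)/def2-SVP in the gas phase.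

The reaction energies come in the same order of levels. For the level of the geometry, the two sides are separated by a reaction energy of -69.7 kcal/mol between the separate, relaxed molecules of the two sides, in electronic energy at B3LYP-D3(BJ)/def2-SVP in the gas phase. The single point with the other basis set yields a reaction energy of -70.1 kcal/mol between the separate, relaxed molecules of the two sides, in electronic energy at B3LYP-D3(BJ)/6-31G(d)//B3LYP-D3(BJ)/def2-SVP in the gas phase. The single point with the other functional yields a reaction energy of -75.5 kcal/mol between the separate, relaxed molecules of the two sides, in electronic energy at ωB97X-D/def2-SVP//B3LYP-D3(BJ)/def2-SVP in the gas phase. Outside that comparison, ωB97M-V/def2-TZVP, which benchmarks usually find more accurate, gives this step a barrier of 20.6 kcal/mol and a reaction energy of -67.5 kcal/mol on the same geometries.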